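In `C[c:2]1nc[cH:4][n:6][n:9]1.[CH:3]#[CH:1]>>C[c:2]1nc[cH:4][cH:1][cH:3]1.[N:6]#[N:9]`, the bonds to be made are C2-C3 and C4-C1, and the bonds to be broken are C2-N9 and N6-C4. The step drawn here, read from left to right, is a Diels-Alder reaction of a triazine or pyridazine with an alkyne in which dinitrogen leaves in the same kinetic step. From the saddle point the path followed at this level leads down to the aromatic ring and dinitrogen and passes the bicyclic adduct's geometry without stopping at a minimum. The six-membered ring of `C[c:2]1nc[cH:4][n:6][n:9]1` is a triazine with three ring nitrogens: N6 and N9 are neighbours, and the third stands between C2 and an unlabelled ring carbon. C2 carries the methyl group and is bonded to N9 and the third nitrogen. C4 carries one hydrogen and is bonded to N6 and the unlabelled ring carbon. The partner `[CH:3]#[CH:1]` is ethyne, whose carbons C1 and C3 each carry one hydrogen. The new ring in `C[c:2]1[cH:3][cH:1][cH:4]cn1` is a pyridine, in which C3 and C1 take the places of N9 and N6, and N9 and N6 leave as the dinitrogen `N#N`. Barriers from the separated molecules, in electronic energy, in the gas phase, on geometries optimised at B3LYP-D3(BJ)/def2-SVP. Between B3LYP/def2-SVP and B3LYP-D3(BJ)/def2-SVP this step's barrier moves by -6.8 kcal/mol: from 27.2 kcal/mol to 20.4 kcal/mol. The median move among 296 steps of its class computed alike is -10.0 kcal/mol; between -11.9 kcal/mol and -8.5 kcal/mol fall eight of ten moves: this step lies over the upper end of that span. Take the barrier at B3LYP/def2-SVP of a next step computed alike and add the median of its class; the barrier at B3LYP-D3(BJ)/def2-SVP should lie within 1.9 kcal/mol of that: the sum lay that near in eight of ten or more of the steps counted. With nothing added this step's barriers at B3LYP/def2-SVP and at B3LYP-D3(BJ)/def2-SVP lie 6.8 kcal/mol apart; the median puts the sum at 17.2 kcal/mol, a distance of 3.2 kcal/mol: outside the allowance. This step is one of the 296 steps counted.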